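`C[N+:10](=[CH2:3])[C-:4](c1cccnc1)/[CH:5]=[C:9](/C)[CH3:1]`

Start at the nitrogen N10. It bears the formal positive charge and carries a methyl group, a double bond to the methylene carbon C3 and a single bond to C4. C4 bears the formal negative charge and holds a pyridine ring. Next to it stand the vinyl carbons C5 and C9, and C9 carries two methyl groups, of which C1 is one. The reaction as drawn is `C[N+:10](=[CH2:3])[C-:4](c1cccnc1)/[CH:5]=[C:9](/C)[CH3:1]>>C[N:10]([CH3:3])/[C:4](c1cccnc1)=[CH:5]\[C:9](C)=[CH2:1]`.

The step drawn here, read from left to right, is a [1,6] shift of hydrogen from a methyl group, cis to the dipole on the far carbon of the vinyl group, to the methylene end of a vinyl azomethine ylide, giving an N-methyl-1-aminodiene.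

What changes in the drawing? H1 moves from C1 to C3, so H1-C1 breaks and the new bond H1-C3 forms. C1-C9 and C5-C4 each rise to a double bond, while C9-C5 and N10-C3 each drop to a single bond.

How high is the barrier to this shift, and what does that one word stand for? Here the level is ωB97M-V/def2-TZVP//B3LYP-D3(BJ)/def2-SVP in the gas phase, energies are told in electronic energy and a barrier is measured from the reactant at its lowest located minimum, save where something else is named. On that count, the calculation finds a barrier of 9.7 kcal/mol at ωB97M-V/def2-TZVP//B3LYP-D3(BJ)/def2-SVP in the gas phase, in electronic energy, above the reactant at its lowest located minimum.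

From where else can the climb be counted? The path itself begins at a minimum of the reactant, which is a starting point of its own. The same saddle point then shows a barrier of 6.8 kcal/mol at ωB97M-V/def2-TZVP//B3LYP-D3(BJ)/def2-SVP in the gas phase, in electronic energy, above the minimum at the reactant end of the path.

What do other levels give on the same geometries? The barrier in electronic energy above the reactant at its lowest located minimum in the gas phase, always with the saddle point and the minima on both sides as optimised at B3LYP-D3(BJ)/def2-SVP, comes to 7.4 kcal/mol at B3LYP-D3(BJ)/def2-SVP, 9.5 kcal/mol at B3LYP-D3(BJ)/def2-TZVP, 8.4 kcal/mol at M06-2X/6-31G(d), 9.1 kcal/mol at ωB97X-D/def2-TZVP and 9.7 kcal/mol at ωB97M-V/def2-TZVP.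

How large is each shift against the level of the geometry? In one comparison, With B3LYP-D3(BJ)/def2-SVP as the reference, B3LYP-D3(BJ)/def2-TZVP//B3LYP-D3(BJ)/def2-SVP gives a barrier, counted from the reactant at its lowest located minimum, that is 2.1 kcal/mol higher, in electronic energy in the gas phase. A second comparison runs on another functional: with B3LYP-D3(BJ)/def2-SVP as the reference, ωB97X-D/def2-TZVP//B3LYP-D3(BJ)/def2-SVP gives a barrier, counted from the reactant at its lowest located minimum, that is 1.7 kcal/mol higher, in electronic energy in the gas phase. In the third, with B3LYP-D3(BJ)/def2-SVP as the reference, M06-2X/6-31G(d)//B3LYP-D3(BJ)/def2-SVP moves the barrier, counted from the reactant at its lowest located minimum, by no more than 1.0 kcal/mol, in electronic energy in the gas phase: the two values count as about the same.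

What happens when a continuum surrounds the ylide? With the first model, the barrier, counted from the reactant at its lowest located minimum, moves by 0.5 kcal/mol on the way from the gas phase into a conductor-like polarizable continuum model of acetonitrile, at B3LYP-D3(BJ)/def2-SVP, in electronic energy: the two values count as about the same. With its partner model for the same solvent, the barrier, counted from the reactant at its lowest located minimum, moves by 0.1 kcal/mol on the way from the gas phase into the SMD (solvation model based on density) continuum model of acetonitrile, at B3LYP-D3(BJ)/def2-SVP, in electronic energy: the two values count as about the same. The second solvent gets the same pair of models. In the first of them, the barrier, counted from the reactant at its lowest located minimum, moves by 0.3 kcal/mol on the way from the gas phase into a conductor-like polarizable continuum model of toluene, at B3LYP-D3(BJ)/def2-SVP, in electronic energy: the two values count as about the same. In the other, the barrier, counted from the reactant at its lowest located minimum, moves by 0.2 kcal/mol on the way from the gas phase into the SMD (solvation model based on density) continuum model of toluene, at B3LYP-D3(BJ)/def2-SVP, in electronic energy: the two values count as about the same.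

Where does the step lead? It ends in the diene `C=C(C)/C=C(/c1cccnc1)N(C)C`, which carries no formal charges.

The step has a reaction energy of -20.9 kcal/mol at B3LYP-D3(BJ)/def2-SVP in the gas phase, in electronic energy, between the minima at the two ends of the path.

The path shows a reaction energy of -26.1 kcal/mol at ωB97M-V/def2-TZVP//B3LYP-D3(BJ)/def2-SVP in the gas phase, in electronic energy, between the minima at the two ends of the path.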